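`CCOC(=O)[C:3]([O:6][CH2:7][CH:2]=[CH2:1])=[CH2:4]`

How high is the barrier of the step below, and how does its value depend on the kind of energy and on the starting point of the count?

C3 bears the ester group and the ether oxygen O6, and it is double-bonded to the methylene end C4. O6 also bears the allyl group: C7 is a methylene group joined to C2, and C2 is double-bonded to the methylene end C1. The step as drawn is `CCOC(=O)[C:3]([O:6][CH2:7][CH:2]=[CH2:1])=[CH2:4]>>CCOC(=O)[C:3](=[O:6])[CH2:4][CH2:1][CH:2]=[CH2:7]`. As drawn, from left to right, this step is a Claisen-type [3,3]-sigmatropic rearrangement of an allyl vinyl or allyl aryl ether, sulfide or amine. C4-C1 forms and O6-C7 breaks. C3-O6 rises to a double bond and C7-C2 rises to a double bond. C4-C3 drops to a single bond and C2-C1 drops to a single bond. At the transition state the reacting atoms form a ring of six atoms, and its shape is a boat.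

The forecaster reasoned that the ester group on C3 would polarize C4 and make the cyclic transition state easier to reach. It expected the ester to bring the barrier under that of a plain allyl vinyl ether. The boat ring was expected to cost more than a chair by eclipsing across the forming and breaking bonds and by a flagpole interaction. The forecaster judged the new carbon-oxygen double bond to be the main driver of the reaction energy. The loss of conjugation between the ester and the alkene should temper that release.

What follows is electronic energy at ωB97M-V/def2-TZVP on geometries from B3LYP-D3(BJ)/def2-SVP in the gas phase wherever nothing else is named, with each barrier counted from the reactant at its lowest located minimum. The calculation arrives at a 35.4 kcal/mol barrier in electronic energy above the reactant at its lowest located minimum at ωB97M-V/def2-TZVP//B3LYP-D3(BJ)/def2-SVP in the gas phase. On the height of the climb, the blind forecast of 30.0 kcal/mol for the barrier in electronic energy above the reactant at its lowest located minimum at ωB97M-V/def2-TZVP//B3LYP-D3(BJ)/def2-SVP in the gas phase lies 5.4 kcal/mol under the calculated value.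

The same saddle point can be quoted in other kinds of energy. The next kind brings a 34.0 kcal/mol barrier in electronic energy with zero-point energy above the reactant at its lowest located minimum at ωB97M-V/def2-TZVP//B3LYP-D3(BJ)/def2-SVP in the gas phase. The enthalpy of activation is the enthalpy of the saddle point minus that of the reactant, which is the electronic energy difference with the zero-point, thermal and pressure-volume terms included. Here the computed figure is a 33.7 kcal/mol barrier in enthalpy above the reactant at its lowest located minimum at ωB97M-V/def2-TZVP//B3LYP-D3(BJ)/def2-SVP in the gas phase. Free energy enters with a 34.7 kcal/mol barrier in free energy (harmonic, 1 atm) above the reactant at its lowest located minimum at ωB97M-V/def2-TZVP//B3LYP-D3(BJ)/def2-SVP in the gas phase. A change of standard state gives a 34.7 kcal/mol barrier in free energy (harmonic, 1 M) above the reactant at its lowest located minimum at ωB97M-V/def2-TZVP//B3LYP-D3(BJ)/def2-SVP in the gas phase. The treatment of the low modes then yields a 34.6 kcal/mol barrier in free energy (low modes after Grimme, 1 atm) above the reactant at its lowest located minimum at ωB97M-V/def2-TZVP//B3LYP-D3(BJ)/def2-SVP in the gas phase. Its counterpart for the other standard state is a 34.6 kcal/mol barrier in free energy (low modes after Grimme, 1 M) above the reactant at its lowest located minimum at ωB97M-V/def2-TZVP//B3LYP-D3(BJ)/def2-SVP in the gas phase.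

So far every count began at the reactant's lowest minimum. The minimum at the reactant end of the path is a starting point of its own. Counted from it, the saddle point carries a 34.2 kcal/mol barrier in electronic energy above the minimum at the reactant end of the path at ωB97M-V/def2-TZVP//B3LYP-D3(BJ)/def2-SVP in the gas phase.

The step leads on to the product. The path ends with a reaction energy in electronic energy between the minima at the two ends of the path at ωB97M-V/def2-TZVP//B3LYP-D3(BJ)/def2-SVP in the gas phase that comes to -16.8 kcal/mol. A second figure is a reaction energy in electronic energy between the minima at the two ends of the path at B3LYP-D3(BJ)/def2-SVP in the gas phase that comes to -16.3 kcal/mol. A third is a reaction energy in electronic energy between the separate, relaxed molecules of the two sides at ωB97M-V/def2-TZVP//B3LYP-D3(BJ)/def2-SVP in the gas phase that comes to -16.4 kcal/mol. The blind forecast of -19.0 kcal/mol for the reaction energy in electronic energy between the separate, relaxed molecules of the two sides at ωB97M-V/def2-TZVP//B3LYP-D3(BJ)/def2-SVP in the gas phase lies 2.6 kcal/mol under the calculated value.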